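The tert-butyl member: `C/[N+:4]([CH2-:8])=[CH:9]\C#N.CC(C)(C)[CH:6]=[CH2:5]>>CC(C)(C)[C@@H:6]1[CH2:8][N:4](C)[C@H:9](C#N)[CH2:5]1`. The methoxy member: `C/[N+:4]([CH2-:8])=[CH:9]\C#N.CO[CH:6]=[CH2:5]>>CO[C@H:6]1[CH2:8][N:4](C)[C@@H:9](C#N)[CH2:5]1`. One class holds both reactions shown: taken from left to right as drawn, either one is a 1,3-dipolar cycloaddition of an azomethine ylide to an alkene.

One change separates the two: the group on C6 is tert-butyl in the tert-butyl member and methoxy in the methoxy member, attached through a carbon in the one and through an oxygen in the other. Left-hand side, both members: two separate molecules. One is the ylide, with a formal plus on N4 and a formal minus on its methylene end, C8; N4 is also double-bonded to C9, which carries the cyano group. The other is the alkene, its terminal carbon C5 double-bonded to C6. Right-hand side, both members: one uncharged molecule with a five-membered ring. Going round that ring: N4, C8, C6, C5, C9. New on the right are the bonds C9-C5 and C8-C6. C5-C6 drops to a single bond, and the double bond from the nitrogen to the cyano-bearing carbon is gone too, a single bond in its place. The changed group sits directly on C6, an atom whose bonds change, on both sides: on the left it hangs on an alkene carbon, on the right on a ring carbon bonded to C8 and C5.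

The four numbers rest on the structures optimised at B3LYP-D3(BJ)/def2-SVP; lower means more negative or less positive, and a lower member is named only where the two differ by more than 1.0 kcal/mol; both reaction energies are defined alike: the difference between the separate, relaxed molecules of the two sides, with the left-hand side subtracted; gas phase and electronic energy are common to the four reaction energies. Taken at B3LYP/def2-SVP, the reaction energy is -48.4 kcal/mol in the tert-butyl member's case and -46.4 kcal/mol in the methoxy member's: a difference of 2.0 kcal/mol, and the tert-butyl member lies lower. The tert-butyl member's reaction energy at B3LYP-D3(BJ)/def2-SVP amounts to -57.8 kcal/mol, the methoxy member's to -52.9 kcal/mol; the difference comes to 4.9 kcal/mol, and the lower value belongs to the tert-butyl member. The methoxy member's reaction energy less the tert-butyl member's equals the energy of an exchange on paper, in which the methoxy member's reaction runs forwards and the tert-butyl member's backwards. From B3LYP/def2-SVP to B3LYP-D3(BJ)/def2-SVP, -9.4 kcal/mol is the shift of the tert-butyl member's reaction energy and -6.5 kcal/mol that of the methoxy member's; the difference reads +2.0 kcal/mol at B3LYP/def2-SVP and +4.9 kcal/mol at B3LYP-D3(BJ)/def2-SVP and so changes by 2.9 kcal/mol. The count for this class covers 381 pairs built from 354 reactions: one reaction energy shifts by 7.8 kcal/mol and a pair's difference by 0.7 kcal/mol (median sizes); in eight pairs out of ten the difference changes by 1.3 kcal/mol at most; a lower member is named at B3LYP/def2-SVP in 302 pairs; at B3LYP-D3(BJ)/def2-SVP that member stays lower in 269, gives way in 2, and the call is too close in 31; this pair was itself counted. For one more pair from the class, no correction is applied: the difference at B3LYP/def2-SVP is taken over at B3LYP-D3(BJ)/def2-SVP, and eight times out of ten that misses by 1.3 kcal/mol or less; of the 302 ranked pairs the ranking survives in 269; single reaction energies are shifted at least twice as much, 7.8 kcal/mol against 0.7 kcal/mol in the median; what is measured is the change of level, not the error of either level. This pair's own difference changes by 2.9 kcal/mol between the two settings, outside the rule's 1.3 kcal/mol; the tert-butyl member stays the lower member, at B3LYP/def2-SVP and at B3LYP-D3(BJ)/def2-SVP.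

How often such an estimate holds was counted on some computed cases of the class; for further cases it may hold less often.

On the same geometries the more reliable ωB97M-V/def2-TZVP gives reaction energies of -65.5 kcal/mol for the tert-butyl member and -60.9 kcal/mol for the methoxy member.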